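At the reactant end of the path stand the two molecules on the left of `CC[C:4](C)=[N+:5]=[N-:7].C[C:8]#[C:1]C(F)F>>CC[C@:4]1(C)[N:5]=[N:7][C:8](C)=[C:1]1C(F)F`, with no bond between them. As drawn, from left to right, this step is a 1,3-dipolar cycloaddition of a diazo compound to an alkyne.

In the first molecule, C4 carries a methyl group and an ethyl group and is doubly bonded to N5. N5 is bonded to C4 and N7 and bears the positive formal charge. N7 is bonded to N5 alone and bears the negative one. In the second molecule, C1 and C8 are joined by a triple bond. C8 carries a methyl group and C1 a difluoromethyl group, with its two fluorine atoms on the carbon attached to C1.

The right side of the drawing says which bonds have to change. The two ends of the chain, C4 and N7, become bonded to the two ends of the triple bond, C1 and C8. C4-C1 and N7-C8 are the two new bonds, so a ring of five atoms closes, running C4, N5, N7, C8, C1 and back to C4. C4-N5 drops to a single bond. C1-C8 is drawn as a double bond in the product, with the methyl group still on C8 and the difluoromethyl group still on C1. In the product C4 holds four single bonds: to the methyl group, the ethyl group, N5 and C1. Neither N5 nor N7 carries a formal charge there.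

Now for the path itself. Here and from now on, the level is B3LYP-D3(BJ)/def2-SVP in the gas phase, the energies are given in electronic energy and a barrier is counted from the complex of the two partners, unless something else is named. Likewise, the bond orders are of Wiberg's kind, in the IAO basis.

Where on the path does the transition state lie? 35% of the stretch of the path in which the bonds change lies before the transition state.

How far have the bond changes come at the transition state? Judged by how far the bond changes have come at the transition state, 24% on average (under 40% early, over 60% late), the transition state is early; the per cent of the stretch says where it lies on the way, which is another measure.

How long are C4-C1 and N7-C8 at that place? 35% into the stretch of the path in which the bonds change, the electronic energy at B3LYP-D3(BJ)/def2-SVP in the gas phase stands at 13.8 kcal/mol above the complex of the two partners; C4-C1 is 2.33 Å long (bond order 0.25), N7-C8 is 2.31 Å long (0.24).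

How high is the barrier to the transition state? The calculation gives a barrier that comes to 13.8 kcal/mol in electronic energy above the complex of the two partners at B3LYP-D3(BJ)/def2-SVP in the gas phase. Beside it stands a barrier that comes to 15.1 kcal/mol in electronic energy above the complex of the two partners at ωB97M-V/def2-TZVP//B3LYP-D3(BJ)/def2-SVP in the gas phase.

Along the path the bonds change in one stage.

How long are C4-C1 and N7-C8 once the path has passed the transition state? 75% into the stretch of the path in which the bonds change, the electronic energy at B3LYP-D3(BJ)/def2-SVP in the gas phase stands at 10.9 kcal/mol below the complex of the two partners; C4-C1 is 1.85 Å long (bond order 0.79), N7-C8 is 1.81 Å long (0.76). The point at 75% of that stretch is not the path's end: its energy stands 40.1 kcal/mol above the minimum at the product end of the path. For the whole step the calculation has a reaction energy that comes to -51.0 kcal/mol in electronic energy between the minima at the two ends of the path at B3LYP-D3(BJ)/def2-SVP in the gas phase.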